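`C[C:3](=[O:5])[CH:6]=[C:1]=[O:10].C[C:4](c1cccc(C(F)(F)F)c1)=[O:7]>>C[C:3]1=[CH:6][C:1](=[O:10])[O:7][C@:4](C)(c2cccc(C(F)(F)F)c2)[O:5]1`

`C[C:3](=[O:5])[CH:6]=[C:1]=[O:10].COC(OC)[C:4](C)=[O:7]>>COC(OC)[C@:4]1(C)[O:5][C:3](C)=[CH:6][C:1](=[O:10])[O:7]1`

Taken from left to right as drawn, the one reaction is a [4+2] cycloaddition of an alpha-oxoketene with a carbonyl compound to a 1,3-dioxin-4-one and so is the other.

Both reactions have the same alpha-oxoketene on the left-hand side: C3 carries a methyl group and is double-bonded to O5, and a chain runs from C3 through C6 to the ketene carbon C1, which is double-bonded to O10. Beside it stands a carbonyl compound whose carbon C4 carries a methyl group and is double-bonded to O7. The right-hand side of each reaction is one molecule holding a six-membered ring. Going round that ring, one meets C3, C6, C1, O7, C4 and O5. Two bonds stand there that the left-hand side lacks: O5-C4 forms and C1-O7 forms. No bond is gone altogether. O5-C3, C4-O7 and C6-C1 each drop to a single bond, and C3-C6 rises to a double bond.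

The changed group is the remaining substituent on C4. In the 3-(trifluoromethyl)phenyl member, C4 carries a benzene ring, which bears a trifluoromethyl group at a meta position. In the dimethoxymethyl member, C4 carries a carbon with two methoxy groups and one hydrogen. On the left-hand side, each group stands on the carbonyl carbon C4; on the right-hand side, it stands on the ring atom C4, now bonded to O5 and O7. The group is attached directly to an atom whose bonds change, and the trifluoromethyl group and the two methoxy groups lie further off.

The reaction energies compared are electronic ones, for the gas phase; reactants and products keep the structures optimised at B3LYP-D3(BJ)/def2-SVP, at whichever level their energy is computed; right-hand side less left-hand side, taken between the separate, relaxed molecules of the two sides: that is either member's reaction energy; reaction energies are ranked with their signs, the more negative being the lower, and not ranked at 1.0 kcal/mol or less apart.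

At M06-2X/def2-TZVP, -29.9 kcal/mol is computed as the reaction energy of the 3-(trifluoromethyl)phenyl member, -32.1 kcal/mol as that of the dimethoxymethyl member, so that the dimethoxymethyl member lies 2.2 kcal/mol lower.

The reaction energies at ωB97M-V/def2-TZVP are -29.0 kcal/mol (the 3-(trifluoromethyl)phenyl member) and -30.6 kcal/mol (the dimethoxymethyl member): a difference of 1.6 kcal/mol, and the dimethoxymethyl member lies lower.

The dimethoxymethyl member's reaction energy less the 3-(trifluoromethyl)phenyl member's equals the energy of an exchange on paper, in which the dimethoxymethyl member's reaction runs forwards and the 3-(trifluoromethyl)phenyl member's backwards.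

On going from M06-2X/def2-TZVP to ωB97M-V/def2-TZVP the reaction energy of the 3-(trifluoromethyl)phenyl member shifts by +0.9 kcal/mol, the one of the dimethoxymethyl member by +1.5 kcal/mol; the difference reads -2.2 kcal/mol at M06-2X/def2-TZVP and -1.6 kcal/mol at ωB97M-V/def2-TZVP and so changes by 0.6 kcal/mol.

The count for this class covers 824 pairs built from 468 reactions: one reaction energy shifts by 1.9 kcal/mol and a pair's difference by 0.3 kcal/mol (median sizes); in eight pairs out of ten the difference changes by 0.5 kcal/mol at most; for the 567 pairs that can be ranked at M06-2X/def2-TZVP, the ranking at ωB97M-V/def2-TZVP is the same in 527, reversed in none and too close to call in 40; this pair was itself counted.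

If the pair is a new one of this class, take the difference as it stands at M06-2X/def2-TZVP and use that value at ωB97M-V/def2-TZVP: eight pairs out of ten stay within 0.5 kcal/mol; in 527 of the 567 ranked pairs the lower member stays the same; for a single reaction energy the median shift is 1.9 kcal/mol, two times the difference's 0.3 kcal/mol or more; the counts compare one setting with the other and give no verdict on either level.

This pair: a change of 0.6 kcal/mol in the difference, outside the 0.5 kcal/mol that covers eight pairs in ten; at M06-2X/def2-TZVP as at ωB97M-V/def2-TZVP, the lower reaction energy belongs to the dimethoxymethyl member.

How often such an estimate holds was counted on some computed cases of the class; for further cases it may hold less often.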